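In the drawn reaction `CC(C)C[C:10]([C:8](C)=[O:5])=[C:7]=[O:9].CO[C:1]#[CH:3]>>CO[c:1]1[c:7](=[O:9])[c:10](CC(C)C)[c:8](C)[o:5][cH:3]1`, C10 carries an isobutyl group and an acetyl group, and C1 carries a methoxy group. As drawn, from left to right, this step is a [4+2] cycloaddition of an alpha-oxoketene with an alkyne to a 4H-pyran-4-one. The ketene `C[C:8](=[O:5])[C:10](=[C:7]=[O:9])CC(C)C` has C10 double-bonded to C7 and C7 double-bonded to O9, and C7 bears no further substituent. The acetyl group on C10 consists of the carbonyl carbon C8, its oxygen O5 and a methyl group. Read along the connections, O5, C8, C10 and C7 make a chain of four atoms, with a double bond at each end, O5-C8 and C10-C7, and the single bond C8-C10 in the middle. The alkyne `[CH:3]#[C:1]OC` has a triple bond between C1 and C3; C1 bears the methoxy group, and C3 is the terminal carbon and bears a hydrogen. The two ends of the chain, O5 and C7, are the atoms that bind the alkyne. Two bonds form: O5-C3 joins the acetyl oxygen to the terminal alkyne carbon, and C7-C1 joins the central ketene carbon to the methoxy-bearing carbon. Within the chain, O5-C8 drops to a single bond, C10-C7 drops to a single bond, and C8-C10 rises to a double bond. C3-C1, a triple bond in the alkyne, is a double bond in the product. The product `CO[c:1]1[cH:3][o:5][c:8](C)[c:10](CC(C)C)[c:7]1=[O:9]` contains a new six-membered ring in which O5 is the ring oxygen, linking C8, with its methyl group, to C3, with its hydrogen; O9 stays on C7 as the carbonyl oxygen, and the isobutyl group stays on C10 and the methoxy group on C1. In this class two molecules meet at the saddle point; level, geometries and harmonic frequencies: B3LYP-D3(BJ)/def2-SVP, gas phase; both barriers count from the separated molecules. Vibrations keep half a quantum each even at absolute zero: the zero-point energy; its change on the way to the saddle point goes into the barrier. In electronic energy 20.8 kcal/mol, with zero-point energy 21.6 kcal/mol: this reaction's correction comes to +0.8 kcal/mol. Over 239 counted reactions of the class: a median of +1.0 kcal/mol, +0.7 kcal/mol to +1.3 kcal/mol for four in five. For a further reaction of the class: its electronic barrier plus 1.0 kcal/mol, margin 0.3 kcal/mol: enough in at least four of five counted reactions. This reaction's own sum, 21.8 kcal/mol, misses the computed 21.6 kcal/mol by 0.2 kcal/mol: inside the margin.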